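`C[C@@H:5](c1ncco1)[OH:3].CC(C)[CH:7]=[O:4]>>C[C:5](c1ncco1)=[O:3].CC(C)[CH2:7][OH:4]`

`C[C@H:5](c1ccoc1)[OH:3].CC(C)[CH:7]=[O:4]>>C[C:5](c1ccoc1)=[O:3].CC(C)[CH2:7][OH:4]`

As drawn, from left to right, either reaction is an uncatalysed transfer of two hydrogens from an alcohol to a carbonyl group.

The oxazol-2-yl member and the 3-furyl member share one reagent, isobutyraldehyde, whose carbonyl carbon C7 is double-bonded to O4. They also share the frame of the alcohol: a secondary alcohol whose carbinol carbon C5 carries a methyl group, the hydrogen H5 and the hydroxyl oxygen O3, which holds H3. The bond changes are the same in both, two bonds breaking and two forming. H5-C5 breaks and H5-C7 forms, which takes that hydrogen from the alcohol carbon to the aldehyde carbon. O3-H3 breaks and H3-O4 forms, which takes the hydroxyl hydrogen to the aldehyde oxygen. C5-O3 rises to a double bond, and C7-O4 drops to a single bond. The changed group is the ring on C5, directly on an atom that loses its bond to H5. In the oxazol-2-yl member it is a five-membered ring with one nitrogen and one oxygen, joined through the ring carbon between those two atoms. In the 3-furyl member it is a five-membered ring with one oxygen, joined through a ring carbon that is not bonded to that oxygen. The products are the methyl ketone carrying that ring and isobutyl alcohol.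

Both kinds of energy are computed on one set of geometries, optimised at B3LYP-D3(BJ)/def2-SVP, with the harmonic frequencies from there; gaps of 1.0 kcal/mol or less are left uncalled; all barriers here come from one level, B3LYP-D3(BJ)/def2-SVP, in the gas phase; either member's barrier starts from the separated molecules; for the free energies every molecule counts as an ideal gas at 1 atm and 298.15 K; at the saddle point the two molecules move as one: of two molecules' translation and rotation only one molecule's is left, and the free energy counts that loss where the electronic energy does not.

In electronic energy the barrier is 18.5 kcal/mol for the oxazol-2-yl member and 16.4 kcal/mol for the 3-furyl member; the 3-furyl member's is the lower by 2.1 kcal/mol.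

The barriers in free energy are 28.8 kcal/mol for the oxazol-2-yl member and 25.7 kcal/mol for the 3-furyl member: the 3-furyl member has the lower barrier, by 3.1 kcal/mol.

From electronic energy to free energy the oxazol-2-yl member's barrier moves by +10.3 kcal/mol and the 3-furyl member's by +9.3 kcal/mol; with its sign, as the 3-furyl member's barrier less the oxazol-2-yl member's, the gap reads -2.1 kcal/mol and then -3.1 kcal/mol: a move of 1.0 kcal/mol.

Taking the counted pairs of the class together, 251 pairs of 227 reactions, the same change of the kind of energy moves a barrier by 9.8 kcal/mol in the median and a pair's gap by 0.5 kcal/mol, sizes without sign; eight of ten gaps move by 0.9 kcal/mol or less; among the 135 pairs with a called gap in electronic energy the order is the same in free energy for 109, the other way round for none and too close to call for 26; the count takes in this pair too.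

Where a further pair of the class comes in, the gap in free energy is estimated as the gap in electronic energy, plus or minus 0.9 kcal/mol in eight cases of ten; a barrier by itself moves by 9.8 kcal/mol in the median, at least twice as far as a gap (0.5 kcal/mol); these numbers leave aside how near the harmonic treatment comes to the truth.

The gap of this pair moves by 1.0 kcal/mol, which lies beyond the 0.9 kcal/mol that covers eight cases of ten; the order of the two holds, with the 3-furyl member the lower in electronic energy as in free energy.

How often such an estimate holds was counted on some computed cases of the class; for further cases it may hold less often.

Outside that comparison, on the same geometries, the more reliable ωB97M-V/def2-TZVP gives electronic barriers of 28.1 kcal/mol for the oxazol-2-yl member and 25.1 kcal/mol for the 3-furyl member.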